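The reactant `O=[N:3][NH:8][CH2:7][OH:6]` is a short chain. A nitroso group, with N3 as its nitrogen, sits on the amine nitrogen N8. N8 carries one hydrogen and is joined to the methylene carbon C7, and C7 bears the hydroxyl oxygen O6. With labels the step is written `O=[N:3][NH:8][CH2:7][OH:6]>>[NH:8]=[CH2:7].O=[N:3][OH:6]`.

Which bonds must change? O6-N3 forms. N8-N3 breaks, and C7-O6 breaks. C7-N8 rises to a double bond in the product `[CH2:7]=[NH:8]`, and the other product is `O=[N:3][OH:6]`. The atoms O6, C7, N8 and N3 close a ring of four at the transition state.

What would one expect from the structures alone? The forecaster reasoned that the small ring should make the barrier a demanding one. It thought that a weak nitrogen-nitrogen bond and an electrophilic nitroso nitrogen would take something off that cost. The forecaster pictured the hydroxyl oxygen attacking the nitroso nitrogen from within the molecule, so it expected O6-N3 to change before C7-O6. It thought the gap between these two changes would be too slight to split the path, so a single passage through one transition state was expected. The forecaster argued that strong single bonds have to be given up in a small ring, so the transition state should lie past the midpoint.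

Two conventions are needed for what comes next. For the energies, unless something else is named, an energy here is an electronic energy at B3LYP-D3(BJ)/def2-SVP in the gas phase, and a barrier is counted from the minimum at the reactant end of the path. For the bonds, the bond orders are of Wiberg's kind, in the IAO basis.

Where do the four ring atoms stand at the start of the stretch? The thing to look at is the distance between the hydroxyl oxygen and the nitroso nitrogen, beside the two bonds that are to be given up. The calculation gives that at 2% of the stretch of the path in which the bonds change the electronic energy at B3LYP-D3(BJ)/def2-SVP in the gas phase is 18.2 kcal/mol above the minimum at the reactant end of the path, with O6-N3 at 2.39 Å (bond order 0.02), N8-N3 at 1.43 Å (1.09), C7-O6 at 1.42 Å (0.97).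

Where does the top of the path lie? According to the calculation, the transition state comes at 59% of the stretch of the path in which the bonds change. On its position: the blind forecast that the transition state would be late holds: judged by how far the bond changes have come, the transition state is late.

How high is that top? The calculation gives a barrier of 63.4 kcal/mol in electronic energy above the minimum at the reactant end of the path at B3LYP-D3(BJ)/def2-SVP in the gas phase. On the same geometries it gives a barrier of 67.1 kcal/mol in electronic energy above the minimum at the reactant end of the path at ωB97M-V/def2-TZVP//B3LYP-D3(BJ)/def2-SVP in the gas phase. As for the height, the blind forecast of 37.0 kcal/mol for the barrier in electronic energy above the minimum at the reactant end of the path at B3LYP-D3(BJ)/def2-SVP in the gas phase came out 26.4 kcal/mol too low.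

Do the bonds change one after the other? Each bond has its own midpoint on the path. In the calculation N8-N3 reaches half of its change at 37% of the stretch of the path in which the bonds change, and C7-O6 reaches half of its change at 51% of that stretch. For the new bond, O6-N3 reaches half of its change at 62% of that stretch. On the sequence: the blind forecast that O6-N3 would change before C7-O6 along the path has the numbers leaning against it: they put C7-O6 ahead, though not by enough on every measure for a firm call.

Is there a pause anywhere on the way? On the shape of the path: the forecast that the path would run in one stage holds: along the path the bonds change in one stage.

What remains of the ring beyond the top? The same three distances are the ones to look at, now on the product side, where methanimine and nitrous acid are taking form. The calculation gives that at 75% of the stretch of the path in which the bonds change the electronic energy at B3LYP-D3(BJ)/def2-SVP in the gas phase is 58.2 kcal/mol above the minimum at the reactant end of the path, with O6-N3 at 1.78 Å (bond order 0.66), N8-N3 at 2.23 Å (0.17), C7-O6 at 2.25 Å (0.10).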